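Start with what sits on the reacting carbons. The diene `C/[CH:3]=[CH:8]/[CH:9]=[CH:4]/Cl` carries a methyl group on one terminus, C3, and a chlorine on the other, C4, with C8 and C9 between them. The partner `[CH2:5]=[CH:1]C=O` has an aldehyde group on C1 and a plain methylene end at C5. Two bonds form, C3-C1 and C4-C5, and the product `C[C@@H:3]1[CH:8]=[CH:9][C@H:4](Cl)[CH2:5][C@H:1]1C=O` is a cyclohexene bearing the methyl group, the aldehyde group and the chlorine. In the drawn structures C8-C9 rises to a double bond, while C3-C8 drops to a single bond, C9-C4 drops to a single bond and C1-C5 drops to a single bond. At the saddle point the reacting atoms form a ring of six atoms, in the exo arrangement, with the aldehyde's carbonyl group s-cis to the reacting C1-C5 double bond.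

The forecaster reasoned that the aldehyde group would make the alkene a willing partner and that the methyl group would help the diene a bit. It expected the two end groups of the diene to add somewhat to the cost of reaching the reactive shape, and it expected the exo arrangement to cost something extra as well. For the reaction energy the forecaster argued that trading two pi bonds for two sigma bonds should release a good deal of energy. It thought that the loss of conjugation in the aldehyde partner and the packing of three groups on the new ring would take some of that back.

A word on conventions: unless something else is named, an energy here is an electronic energy at ωB97M-V/def2-TZVP on geometries from B3LYP-D3(BJ)/def2-SVP in the gas phase, and a barrier is counted from the separated molecules. For the climb to the saddle point the calculation gives a 17.9 kcal/mol barrier in electronic energy above the separated molecules at ωB97M-V/def2-TZVP//B3LYP-D3(BJ)/def2-SVP in the gas phase. The blind forecast of 23.5 kcal/mol for the barrier in electronic energy above the separated molecules at ωB97M-V/def2-TZVP//B3LYP-D3(BJ)/def2-SVP in the gas phase lies 5.6 kcal/mol over the calculated value. On the energy released, the blind forecast of -32.0 kcal/mol for the reaction energy in electronic energy between the separate, relaxed molecules of the two sides at ωB97M-V/def2-TZVP//B3LYP-D3(BJ)/def2-SVP in the gas phase lies 13.6 kcal/mol over the calculated value.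

That is only one way of quoting this saddle point. With zero-point energy included one finds a 19.9 kcal/mol barrier in electronic energy with zero-point energy above the separated molecules at ωB97M-V/def2-TZVP//B3LYP-D3(BJ)/def2-SVP in the gas phase. The enthalpy of activation is the difference in heat content between the saddle point and the starting molecules, with the vibrational and thermal terms of both sides counted in. Here it comes out as a 19.0 kcal/mol barrier in enthalpy above the separated molecules at ωB97M-V/def2-TZVP//B3LYP-D3(BJ)/def2-SVP in the gas phase. The next kind in line is a 32.9 kcal/mol barrier in free energy (harmonic, 1 atm) above the separated molecules at ωB97M-V/def2-TZVP//B3LYP-D3(BJ)/def2-SVP in the gas phase. Treating the soft vibrations differently and changing the standard state leaves a 31.3 kcal/mol barrier in free energy (low modes after Grimme, 1 M) above the separated molecules at ωB97M-V/def2-TZVP//B3LYP-D3(BJ)/def2-SVP in the gas phase.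

Now the method: with the saddle point and the minima on both sides kept as optimised at B3LYP-D3(BJ)/def2-SVP, the barrier in electronic energy above the separated molecules in the gas phase comes to 10.6 kcal/mol at B3LYP-D3(BJ)/def2-SVP, 20.6 kcal/mol at B3LYP/6-31G(d), 14.9 kcal/mol at B3LYP-D3(BJ)/def2-TZVP, 17.1 kcal/mol at M06-2X/def2-TZVP and 17.9 kcal/mol at ωB97M-V/def2-TZVP. Against the geometry's own method, going from B3LYP-D3(BJ)/def2-SVP to B3LYP/6-31G(d)//B3LYP-D3(BJ)/def2-SVP, in electronic energy in the gas phase, raises the barrier, counted from the separated molecules, by 9.9 kcal/mol. Finally the surroundings: going from the gas phase to the SMD (solvation model based on density) continuum model of toluene at B3LYP-D3(BJ)/def2-SVP, in electronic energy, moves the barrier, counted from the separated molecules, by 0.7 kcal/mol, which counts as about the same, and going from the gas phase to the SMD (solvation model based on density) continuum model of acetonitrile at B3LYP-D3(BJ)/def2-SVP, in electronic energy, moves the barrier, counted from the separated molecules, by 0.7 kcal/mol, which counts as about the same.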